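The two structures in `C/[CH:6]=[N+:1](/C)[O-:7].FC(F)[C:2](C(F)(F)F)=[O:9]>>C[C@@H:6]1[N:1](C)[O:7][C@:2](C(F)F)(C(F)(F)F)[O:9]1` carry their substituents directly on the reacting atoms. In the nitrone, C6 bears a methyl group and a hydrogen atom, and its neighbour N1 bears a second methyl group and O7. N1 carries the positive formal charge and O7 the negative one. In the carbonyl partner, C2 bears a difluoromethyl group and a trifluoromethyl group, and O9 is the oxygen atom doubly bonded to it. The step drawn here, read from left to right, is a 1,3-dipolar cycloaddition of a nitrone to a carbonyl group. C6-O9 and O7-C2 are the two new bonds. C6-N1 drops to a single bond, and O9-C2 drops to a single bond. In the drawn product, C2 carries O7 and O9 beside its two fluorinated groups, C6 carries O9 and N1 beside its methyl group and hydrogen atom, and N1 carries O7, C6 and its methyl group, with both formal charges gone. The drawn product contains a five-membered ring of two oxygen atoms, one nitrogen atom and two carbon atoms.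

The transition state of the calculation has the endo shape: the difluoromethyl group on C2 points to the side of N1. Along the path the bonds change in one stage. By bond order is meant the Wiberg bond order in the IAO basis. The distances to follow along the path are those between O7 and C2 and between C6 and O9, each with its bond order. The level is B3LYP-D3(BJ)/def2-SVP in the gas phase and the energies are given in electronic energy, unless something else is named; a barrier is counted from the complex of the two partners. In the calculation, 1% into the stretch of the path in which the bonds change, the electronic energy at B3LYP-D3(BJ)/def2-SVP in the gas phase stands at 1.6 kcal/mol above the complex of the two partners; C6-O9 is 2.70 Å long (bond order 0.04), O7-C2 is 2.16 Å long (0.19).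

Where does the transition state lie on this path? The transition state comes at 62% of the stretch of the path in which the bonds change. How far have the bond changes come at that point? Judged by how far the bond changes have come at the transition state, 46% on average (under 40% early, over 60% late), the transition state is central; the per cent of the stretch says where it lies on the way, which is another measure. How high does the transition state stand? The climb to it comes out as a barrier of 11.9 kcal/mol in electronic energy above the complex of the two partners at B3LYP-D3(BJ)/def2-SVP in the gas phase. Beside it stands a barrier of 10.0 kcal/mol in electronic energy above the complex of the two partners at ωB97M-V/def2-TZVP//B3LYP-D3(BJ)/def2-SVP in the gas phase.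

The atoms to look at next are again C6, O9, O7 and C2. On the computed path, 100% into the stretch of the path in which the bonds change, the electronic energy at B3LYP-D3(BJ)/def2-SVP in the gas phase stands at 2.9 kcal/mol below the complex of the two partners; C6-O9 is 1.51 Å long (bond order 0.84), O7-C2 is 1.45 Å long (0.91). At 100% of that stretch the path is not yet at its end: the energy there lies 3.6 kcal/mol above the minimum at the product end of the path. The calculation gives a reaction energy of -6.5 kcal/mol in electronic energy between the minima at the two ends of the path at B3LYP-D3(BJ)/def2-SVP in the gas phase.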